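We begin with the ring of atoms in which the bonds change, and we write the whole reaction on the board so that everyone can read it: `CC(C)/[CH:5]=[S+:2]/[O-:7].C/[CH:4]=[CH:8]/c1ccco1>>CC(C)[C@@H:5]1[S:2][O:7][C@H:4](C)[C@H:8]1c1ccco1`. At the saddle point, the reacting atoms C5, S2, O7, C4 and C8 form a ring of five atoms, and its shape is endo, with the methyl group as the reference group on the alkene. As drawn, from left to right, this step is a 1,3-dipolar cycloaddition of a sulfine (a thiocarbonyl oxide) to an alkene.

Let us read the structures. C5 carries the isopropyl group and is double-bonded to S2, which bears a formal positive charge, and O7 on S2 bears a formal negative charge. On the alkene, C4 carries the methyl group and C8 carries the furan ring. Two bonds form, C5-C8 and O7-C4. C5-S2 drops to a single bond, and C8-C4 drops to a single bond.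

The saddle point and the minima on both sides are optimised at B3LYP-D3(BJ)/def2-SVP, and every other level on our board is a single point on those structures. How high is the barrier at the geometry's own level? What does going to each other level do to it? Energies are given in electronic energy at B3LYP-D3(BJ)/def2-SVP in the gas phase, unless something else is named, and a barrier is counted from the separated molecules.

We take the shifts one functional after another. The first entry has a functional that carries the same name as the one used for the geometry: going from B3LYP-D3(BJ)/def2-SVP to B3LYP/6-31G(d)//B3LYP-D3(BJ)/def2-SVP, in electronic energy in the gas phase, raises the barrier, counted from the separated molecules, by 12.3 kcal/mol. The next entry keeps the basis set of the geometry's own level and changes the functional: going from B3LYP-D3(BJ)/def2-SVP to PBE0-D3(BJ)/def2-SVP//B3LYP-D3(BJ)/def2-SVP, in electronic energy in the gas phase, moves the barrier, counted from the separated molecules, by 0.2 kcal/mol, which counts as about the same. The third entry brings its own functional and its own basis set: going from B3LYP-D3(BJ)/def2-SVP to M06-2X/def2-TZVP//B3LYP-D3(BJ)/def2-SVP, in electronic energy in the gas phase, raises the barrier, counted from the separated molecules, by 11.5 kcal/mol.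

Now the barriers themselves. Our reference entry is a barrier of 7.8 kcal/mol in electronic energy above the separated molecules at B3LYP-D3(BJ)/def2-SVP in the gas phase. Beneath it we write a barrier of 20.1 kcal/mol in electronic energy above the separated molecules at B3LYP/6-31G(d)//B3LYP-D3(BJ)/def2-SVP in the gas phase. The next line on the board holds a barrier of 7.6 kcal/mol in electronic energy above the separated molecules at PBE0-D3(BJ)/def2-SVP//B3LYP-D3(BJ)/def2-SVP in the gas phase. The calculation closes the column with a barrier of 19.3 kcal/mol in electronic energy above the separated molecules at M06-2X/def2-TZVP//B3LYP-D3(BJ)/def2-SVP in the gas phase.

And what separates the two ends of the reaction? We start a second column with a reaction energy in electronic energy between the separate, relaxed molecules of the two sides at B3LYP-D3(BJ)/def2-SVP in the gas phase that comes to -42.0 kcal/mol. Beneath it stands a reaction energy in electronic energy between the separate, relaxed molecules of the two sides at B3LYP/6-31G(d)//B3LYP-D3(BJ)/def2-SVP in the gas phase that comes to -30.5 kcal/mol. The next line holds a reaction energy in electronic energy between the separate, relaxed molecules of the two sides at PBE0-D3(BJ)/def2-SVP//B3LYP-D3(BJ)/def2-SVP in the gas phase that comes to -49.0 kcal/mol. The last line of the column is a reaction energy in electronic energy between the separate, relaxed molecules of the two sides at M06-2X/def2-TZVP//B3LYP-D3(BJ)/def2-SVP in the gas phase that comes to -34.9 kcal/mol.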